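Bonds to make and break in `CC(C)(C)[CH2:2][CH2:1][O:6][C:4](C(F)(F)F)=[O:8]>>CC(C)(C)[CH:2]=[CH2:1].FC(F)(F)[C:4](=[O:6])[OH:8]`: H2-O8 forms, H2-C2 and C1-O6 break. As drawn, from left to right, this step is an ester pyrolysis (syn elimination of an acid from a carboxylic or carbonic ester). The ester is `CC(C)(C)[CH2:2][CH2:1][O:6][C:4](=[O:8])C(F)(F)F`, an open chain with a tert-butyl group at one end and a trifluoromethyl group at the other. Walking along it, the tert-butyl group stands on C2, a methylene carbon that carries H2 and one further hydrogen. C1 is the next carbon, a methylene joined to C2 and to the ester oxygen O6. O6 links C1 to the carbonyl carbon C4, and C4 bears the trifluoromethyl group and the carbonyl oxygen O8. H2 passes from C2 to O8, and O8 starts out with a double bond to C4 and nothing else. The two hydrogens on C1 stay where they are, and so does the other hydrogen on C2. No bond inside the tert-butyl or the trifluoromethyl group changes. At the saddle point the reacting atoms H2, C2, C1, O6, C4 and O8 form a ring of six atoms. The other three changes are changes of bond order. C2-C1 rises to a double bond. O6-C4 rises to a double bond. C4-O8 drops to a single bond. The products are `[CH2:1]=[CH:2]C(C)(C)C`, a terminal alkene with the tert-butyl group and one hydrogen on C2 and two hydrogens on C1, and `[O:6]=[C:4]([OH:8])C(F)(F)F`, trifluoroacetic acid, with O6 now the carbonyl oxygen and O8 the hydroxyl oxygen bearing H2. Both barriers are electronic energies in the gas phase, counted from the reactant at its lowest located minimum, on geometries from B3LYP-D3(BJ)/def2-SVP. From B3LYP/def2-SVP to B3LYP-D3(BJ)/def2-SVP this step's barrier goes from 46.9 kcal/mol to 46.7 kcal/mol: by -0.2 kcal/mol. Among the 151 steps of its class computed alike the median move is -0.2 kcal/mol; between -1.1 kcal/mol and +0.7 kcal/mol lie eight of ten: this step lies inside that span. The class's median move, -0.2 kcal/mol, is small: what counts on a next step of this class computed alike is the allowance: the barrier at B3LYP/def2-SVP with the median added came within 0.9 kcal/mol of the barrier at B3LYP-D3(BJ)/def2-SVP in eight of ten or more of these steps. For this step too the sum came within the allowance: 46.7 kcal/mol, 0.0 kcal/mol from its barrier at B3LYP-D3(BJ)/def2-SVP; with nothing added the two barriers lie 0.2 kcal/mol apart; this step is one of the 151 steps counted.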